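Notes to self on the proton shift in `CC1(C)[N:8](C)[CH2:6]1`. Starting charges of the three reacting atoms: the calculation (B3LYP-D3(BJ)/def2-SVP, gas phase) gives N8 carrying an IAO charge of -0.28 e at the reactant end of the path, C6 carrying an IAO charge of -0.18 e and H6 carrying an IAO charge of 0.13 e.

What the drawing says: N8 and C6 are neighbours in a three-membered ring. N8 carries a methyl group, and the third ring atom is a carbon with two methyl groups. H6 sits on C6. The step leads to `CC1(C)[NH+:8](C)[CH-:6]1`, where the same hydrogen sits on N8, which is now formally positive, and C6 is formally negative. The bookkeeping is two bonds: C6-H6 breaks and N8-H6 forms. The ring atoms stay joined as they were. H6 moves between two atoms that are themselves bonded, so the reacting atoms H6, C6 and N8 make a ring of three while the hydrogen is passed over.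

Questions to ask. What are the two distances of H6 to its partners as the step runs? For reference, the start has a C6-H6 distance of 1.10 Å, and the finished bond shows up as an N8-H6 distance of 1.02 Å at the product end of the path. In between, the saddle point shows N8-H6 at 1.16 Å and C6-H6 at 1.40 Å at the transition state.

How much bonding is left on each side? Here the Wiberg bond order (IAO basis) of C6-H6 at the transition state, 0.37, is smaller than that of N8-H6, 0.53. In terms of progress, C6-H6 has come 62% of the way from its reactant to its product Wiberg bond order at the transition state, and N8-H6 has come 59% of the way from its reactant to its product Wiberg bond order.

Does negative charge already collect on the carbon while H6 is in flight? The answer is C6 carrying an IAO charge of -0.38 e, with H6 carrying an IAO charge of 0.27 e and N8 carrying an IAO charge of -0.27 e.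

Is there any stop on the way? At this level the path runs in one stage. Where along it does the saddle point lie? By the calculation, the transition state is late.

Now the cost of making a carbanion next to an ammonium centre. The climb comes out as a barrier of 68.0 kcal/mol in electronic energy above the minimum at the reactant end of the path. And where does the step end? The calculation gives a reaction energy of 51.7 kcal/mol in electronic energy.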